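What does the step between the nitrile ylide and the ketone drawn below make of its two molecules, and what reaction energy belongs to it?

In `[CH:1]#[N+:3][CH2-:9].FC(F)[C:4](C1CC1)=[O:5]>>FC(F)[C@@:4]1(C2CC2)[CH:1]=[N:3][CH2:9][O:5]1`, the carbonyl carbon C4 of the ketone bears a difluoromethyl group and a cyclopropyl group, and its oxygen O5 is the other reacting atom of that molecule. On the ylide, the end carbon C1 bears one hydrogen and is triple-bonded to N3, which carries a formal positive charge; the other end, C9, is a methylene group with a formal negative charge. The step drawn here, read from left to right, is a 1,3-dipolar cycloaddition of a nitrile ylide to a carbonyl group.

The product is one neutral molecule built on a five-membered ring that holds one oxygen and one nitrogen. Two new bonds close that ring: C1-C4 forms between the hydrogen-bearing end of the ylide and the carbonyl carbon, and C9-O5 forms between the methylene end and the carbonyl oxygen. C4-O5 drops to a single bond. The triple bond at C1 is a double bond on the product side. No bond breaks outright. The formal charges on N3 and C9 are gone from the drawing of the product. C4 is a stereocentre in the product, drawn with one defined configuration.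

Both reaction energies are differences between the separate, relaxed molecules of the two sides, product side less reactant side; the class is one in which two molecules become one; the geometries, the harmonic frequencies and the energies all come from one level, B3LYP-D3(BJ)/def2-SVP in the gas phase; free energies are for ideal gases at 298.15 K, each species at 1 atm. In electronic energy the reaction energy is -55.2 kcal/mol, in free energy -35.8 kcal/mol: this step's correction comes to +19.4 kcal/mol. Two molecules end as one, so free motion has turned into vibration: the entropy term alone comes to +15.1 kcal/mol; beside the entropy term stands +4.3 kcal/mol of zero-point energy and thermal enthalpy. Leaving the class aside and counting all 22,021 computed steps in which two molecules become one, none larger than 28 non-hydrogen atoms, the middle one of the corrections is +18.1 kcal/mol; four in five stay between +16.1 kcal/mol and +19.7 kcal/mol; for a step whose class is not counted, that gives: electronic reaction energy plus 18.1 kcal/mol, margin 2.0 kcal/mol. That margin comes from the classes counted, most of them cycloadditions, and does not hold for every class: many steps that join two molecules add only about 15 kcal/mol. Narrowed to this class (51 counted steps) the median correction is +19.9 kcal/mol and four in five fall between +18.4 kcal/mol and +20.6 kcal/mol; the step told here stands inside that range. To estimate the reaction energy in free energy of a further step of this class, add 19.9 kcal/mol to its electronic reaction energy and allow 1.5 kcal/mol (how far that range reaches from its median); the margins told here describe the correction's spread, not the reaction energy's accuracy. Worked on this step, the rule by the count of molecules gives -37.1 kcal/mol; computed: -35.8 kcal/mol; 1.3 kcal/mol apart, inside the count's margin of 2.0 kcal/mol. With the class known, -55.2 kcal/mol plus 19.9 kcal/mol comes to -35.3 kcal/mol, which leaves 0.5 kcal/mol to the computed -35.8 kcal/mol, inside the class's margin of 1.5 kcal/mol; on this step the class's rule is the closer of the two.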